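What do the drawn structures say before any energy is asked for? The diene `[CH2:2]=[CH:1][C:5](=[CH2:3])C` carries a methyl group on C5, the carbon between C1 and C3; its two ends, C2 and C3, are methylene carbons. In the quinone `O=C1[CH:8]=[CH:6]C(=O)C(Cl)=C1` the reacting pair C6 and C8 each bear one hydrogen and each sit next to a carbonyl carbon. The chlorine stands on the other ring double bond, which takes no part. C2-C6 forms and C3-C8 forms, so a new six-membered ring is fused to the old one in `C[C:5]1=[CH:1][CH2:2][C@H:6]2C(=O)C(Cl)=CC(=O)[C@H:8]2[CH2:3]1`. C2-C1 drops to a single bond, C5-C3 drops to a single bond, C6-C8 drops to a single bond, and C1-C5 rises to a double bond. At the saddle point the reacting atoms form a ring of six atoms, in the exo arrangement.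

How high is the barrier, and which number deserves that name? A convention has to be fixed at the outset: energies are given in electronic energy at ωB97M-V/def2-TZVP//B3LYP-D3(BJ)/def2-SVP in the gas phase, unless something else is named, and a barrier is counted from the separated molecules. Under it the saddle point stands for a 15.8 kcal/mol barrier in electronic energy above the separated molecules at ωB97M-V/def2-TZVP//B3LYP-D3(BJ)/def2-SVP in the gas phase.

What does the vibrational ground state add? The calculation yields a 17.1 kcal/mol barrier in electronic energy with zero-point energy above the separated molecules at ωB97M-V/def2-TZVP//B3LYP-D3(BJ)/def2-SVP in the gas phase. And the thermal terms? Here, going from electronic energy to enthalpy at B3LYP-D3(BJ)/def2-SVP in the gas phase moves the barrier, counted from the separated molecules, by 0.8 kcal/mol, which counts as about the same. Which step along the kinds of energy changes the figure next? As computed, going from electronic energy to free energy (harmonic, 1 atm) at B3LYP-D3(BJ)/def2-SVP in the gas phase raises the barrier, counted from the separated molecules, by 14.2 kcal/mol. With the low modes treated otherwise, going from electronic energy to free energy (low modes after Grimme, 1 atm) at B3LYP-D3(BJ)/def2-SVP in the gas phase raises the barrier, counted from the separated molecules, by 15.0 kcal/mol.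

Two molecules become one, and a reference concentration has to be named as well. For dissolved species the standard state is the agreed concentration, the same for every species, to which all of them are referred. In that state, going from electronic energy to free energy (harmonic, 1 M) at B3LYP-D3(BJ)/def2-SVP in the gas phase raises the barrier, counted from the separated molecules, by 12.3 kcal/mol.

What do other levels make of the same geometries? Side by side, on the geometries optimised at B3LYP-D3(BJ)/def2-SVP, the saddle point's and those of the minima on both sides, the barrier in electronic energy above the separated molecules in the gas phase comes to 9.1 kcal/mol at B3LYP-D3(BJ)/def2-SVP, 12.2 kcal/mol at B3LYP-D3(BJ)/def2-TZVP, 12.1 kcal/mol at M06-2X/6-31G(d) and 15.8 kcal/mol at ωB97M-V/def2-TZVP. For the same functional with another basis, set against B3LYP-D3(BJ)/def2-SVP, B3LYP-D3(BJ)/def2-TZVP//B3LYP-D3(BJ)/def2-SVP raises the barrier, counted from the separated molecules, by 3.2 kcal/mol, both in electronic energy in the gas phase. For the other functional, set against B3LYP-D3(BJ)/def2-SVP, M06-2X/6-31G(d)//B3LYP-D3(BJ)/def2-SVP raises the barrier, counted from the separated molecules, by 3.0 kcal/mol, both in electronic energy in the gas phase.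

Which free energy joins both corrections? The result is a 28.9 kcal/mol barrier in free energy (low modes after Grimme, 1 M) above the separated molecules at ωB97M-V/def2-TZVP//B3LYP-D3(BJ)/def2-SVP in the gas phase.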